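Look at what sits on the reacting atoms in `C[CH:2]=[N+:5]=[N-:4].Clc1ccc(C[C:7]#[CH:9])cc1>>C[C@@H:2]1[N:5]=[N:4][CH:9]=[C:7]1Cc1ccc(Cl)cc1`. C2 carries a methyl group and one hydrogen. C7 carries a methylene that leads to the chlorophenyl ring, and C9 carries a hydrogen. Which bonds must change? Two bonds form, C2-C7 and N4-C9. C2-N5 drops to a single bond, and C7-C9 drops from a triple to a double bond. The product holds a five-membered ring. As drawn, from left to right, this step is a 1,3-dipolar cycloaddition of a diazo compound to an alkyne.

What would you predict from these structures alone? The forecaster reasoned that the methyl group on C2 would raise the occupied frontier orbital of the dipole. It reasoned that the methylene would insulate the chlorophenyl ring from the triple bond. The forecaster expected no especially small frontier-orbital gap, since the alkyne had no withdrawing group. The forecaster inferred the height of the barrier from that gap. The forecaster reasoned that the loss of the diazo linkage and the two new sigma bonds would release energy.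

Now, what does the calculation say about the height? What follows is electronic energy at ωB97M-V/def2-TZVP on geometries from B3LYP-D3(BJ)/def2-SVP in the gas phase, with each barrier counted from the separated molecules, wherever nothing else is named. The calculation arrives at a 13.9 kcal/mol barrier at ωB97M-V/def2-TZVP//B3LYP-D3(BJ)/def2-SVP in the gas phase, in electronic energy, above the separated molecules. The blind forecast of 21.0 kcal/mol for the barrier in electronic energy above the separated molecules at ωB97M-V/def2-TZVP//B3LYP-D3(BJ)/def2-SVP in the gas phase turned out 7.1 kcal/mol too high.

That first figure is bare electronic energy. What do the other kinds of energy give? Zero-point energy brings a 15.2 kcal/mol barrier at ωB97M-V/def2-TZVP//B3LYP-D3(BJ)/def2-SVP in the gas phase, in electronic energy with zero-point energy, above the separated molecules. What is the enthalpy of activation? It is the heat content of the saddle point minus that of the separated molecules, with zero-point and thermal energy included. Here you find a 14.6 kcal/mol barrier at ωB97M-V/def2-TZVP//B3LYP-D3(BJ)/def2-SVP in the gas phase, in enthalpy, above the separated molecules. Free energy comes next, with a 28.2 kcal/mol barrier at ωB97M-V/def2-TZVP//B3LYP-D3(BJ)/def2-SVP in the gas phase, in free energy (harmonic, 1 atm), above the separated molecules. Treat the low modes separately and you get a 28.7 kcal/mol barrier at ωB97M-V/def2-TZVP//B3LYP-D3(BJ)/def2-SVP in the gas phase, in free energy (low modes after Grimme, 1 atm), above the separated molecules. Switch the standard state and you have a 26.3 kcal/mol barrier at ωB97M-V/def2-TZVP//B3LYP-D3(BJ)/def2-SVP in the gas phase, in free energy (harmonic, 1 M), above the separated molecules. The low-mode version of that figure is a 26.8 kcal/mol barrier at ωB97M-V/def2-TZVP//B3LYP-D3(BJ)/def2-SVP in the gas phase, in free energy (low modes after Grimme, 1 M), above the separated molecules.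

Now keep the structures and change the method. With the saddle point and the minima on both sides kept as optimised at B3LYP-D3(BJ)/def2-SVP, the barrier in electronic energy above the separated molecules in the gas phase comes to 10.5 kcal/mol at B3LYP-D3(BJ)/def2-SVP, 12.8 kcal/mol at B3LYP-D3(BJ)/def2-TZVP, 12.3 kcal/mol at M06-2X/6-31G(d), 11.7 kcal/mol at PBE0-D3(BJ)/def2-TZVP and 13.9 kcal/mol at ωB97M-V/def2-TZVP. How far does each method move? With B3LYP-D3(BJ)/def2-SVP as the reference, B3LYP-D3(BJ)/def2-TZVP//B3LYP-D3(BJ)/def2-SVP gives a barrier, counted from the separated molecules, that is 2.3 kcal/mol higher, in electronic energy in the gas phase. Next, with B3LYP-D3(BJ)/def2-SVP as the reference, M06-2X/6-31G(d)//B3LYP-D3(BJ)/def2-SVP gives a barrier, counted from the separated molecules, that is 1.8 kcal/mol higher, in electronic energy in the gas phase. Then, with B3LYP-D3(BJ)/def2-SVP as the reference, PBE0-D3(BJ)/def2-TZVP//B3LYP-D3(BJ)/def2-SVP gives a barrier, counted from the separated molecules, that is 1.2 kcal/mol higher, in electronic energy in the gas phase.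

And what happens once you surround the molecules with a continuum? The barrier, counted from the separated molecules, rises by 1.6 kcal/mol on the way from the gas phase into a conductor-like polarizable continuum model of acetonitrile, at B3LYP-D3(BJ)/def2-SVP, in electronic energy. Next, the barrier, counted from the separated molecules, rises by 1.4 kcal/mol on the way from the gas phase into the SMD (solvation model based on density) continuum model of acetonitrile, at B3LYP-D3(BJ)/def2-SVP, in electronic energy. Then, the barrier, counted from the separated molecules, moves by 0.9 kcal/mol on the way from the gas phase into a conductor-like polarizable continuum model of toluene, at B3LYP-D3(BJ)/def2-SVP, in electronic energy: the two values count as about the same. Finally, the barrier, counted from the separated molecules, rises by 1.1 kcal/mol on the way from the gas phase into the SMD (solvation model based on density) continuum model of toluene, at B3LYP-D3(BJ)/def2-SVP, in electronic energy.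

Where does the step lead? The calculation reports a reaction energy of -59.3 kcal/mol at ωB97M-V/def2-TZVP//B3LYP-D3(BJ)/def2-SVP in the gas phase, in electronic energy, between the separate, relaxed molecules of the two sides. The blind forecast of -58.0 kcal/mol for the reaction energy in electronic energy between the separate, relaxed molecules of the two sides at ωB97M-V/def2-TZVP//B3LYP-D3(BJ)/def2-SVP in the gas phase turned out 1.3 kcal/mol too high, which counts as a hit. The path shows a reaction energy of -54.2 kcal/mol at ωB97M-V/def2-TZVP//B3LYP-D3(BJ)/def2-SVP in the gas phase, in electronic energy, between the minima at the two ends of the path. The path also shows a reaction energy of -50.3 kcal/mol at B3LYP-D3(BJ)/def2-SVP in the gas phase, in electronic energy, between the minima at the two ends of the path.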